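`C[C@:5]1(c2cccnc2)[CH2:2][O:1][C:7]1=O`

A methyl group and a pyridyl group sit on C5 of the lactone `C[C@:5]1(c2cccnc2)[CH2:2][O:1][C:7]1=O`, and the carbonyl carbon C7 stands next to C5. The pyridyl group is attached through a carbon separated from its ring nitrogen by one further carbon. The lactone ring has four members, three carbons and one oxygen. Going round it from C5, the atoms are the methylene carbon C2, the ring oxygen O1 and C7, which closes back onto C5. C5 carries four different groups, so it is a stereocentre. C7 bears a carbonyl oxygen and is bonded to O1, so the ester group is held within the ring. C2 bears two hydrogens and no other substituent. No atom carries a formal charge.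

The reaction as drawn is `C[C@:5]1(c2cccnc2)[CH2:2][O:1][C:7]1=O>>C[C:5](c1cccnc1)=[C:7]=O.[CH2:2]=[O:1]`. One molecule gives two, the ketene `C[C:5](=[C:7]=O)c1cccnc1` and formaldehyde `[CH2:2]=[O:1]`. Reading across the arrow, C5-C2 breaks and O1-C7 breaks. These two bonds share no atom and stand opposite each other in the ring. C5-C7 rises to a double bond, and C2-O1 rises to a double bond. All four bonds of the ring therefore change. C5 and C7 stay joined in the ketene, where C7 holds two double bonds, one to C5 and one to its oxygen. C2 and O1 leave as formaldehyde, and C2 keeps its two hydrogens. The methyl group and the pyridyl group stay on C5, which has three neighbours in the ketene, so the stereocentre of the lactone is gone. No bond to hydrogen appears among the changes.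

Each number in a solvent rests on single points at the gas-phase geometries, in electronic energy at B3LYP-D3(BJ)/def2-SVP, and is set against the gas phase; the barrier is counted from the minimum at the reactant end of the path; up to 0.5 kcal/mol counts as about the same. For this fragmentation, the calculation finds a barrier of 57.6 kcal/mol in the gas phase. With the conductor-like model, acetonitrile raises the barrier by 1.0 kcal/mol; toluene raises it by 0.6 kcal/mol. With SMD, acetonitrile raises the barrier by 1.6 kcal/mol; toluene raises it by 1.0 kcal/mol. Between the conductor-like model and SMD the barrier differs most for acetonitrile: by 0.6 kcal/mol, SMD's being the higher. The carbonyl oxygen on C7 stands outside the ring and carries no label. The charges are IAO charges. The labelled atoms are C5, C2, O1 and C7 of the lactone ring as drawn; C5-C2 and O1-C7 break, and C5-C7 and C2-O1 each rise to a double bond. The labelled atoms bear 0.12 e more charge, whatever its sign, at the transition state than at the reactant end of the path. Of every 100 steps computed alike whose labelled atoms bear over 0.10 e more charge, signs aside, at the transition state, acetonitrile in the conductor-like model lowers the barrier in 71, leaves it about the same in 20 and raises it in 9: this step is one of the 9 with the higher barrier; in SMD acetonitrile raises this step's barrier.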